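Let us begin with what the forecaster could see. It had the two drawn molecules, the list of bonds that change, and the question; it had no number from any calculation. We put the same drawings on the board: partner A is `C[N-:7][N+:4]#[C:6]C(F)(F)F`, which bears N4, C6 and N7, and partner B is `[CH2:5]=[CH:9]N(C)C`, which bears C5 and C9. In partner A the three labelled atoms stand in a row, C6 joined to N4 and N4 joined to N7. N7 carries a methyl group and the formal negative charge, N4 carries the formal positive charge, and C6 carries the trifluoromethyl group. In partner B the dimethylamino group stands on C9, and C5 is the methylene end of the double bond. The product `CN(C)[C@H:9]1[CH2:5][C:6](C(F)(F)F)=[N:4][N:7]1C` is a five-membered ring. To get there, C6-C5 forms and N7-C9 forms.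

Now the reasoning from the drawings alone. The forecaster reasoned that the trifluoromethyl group would pull electron density out of partner A and leave C6 electrophilic. It reasoned that the dimethylamino group would push density onto C5, and that C9 should best tolerate a growing positive charge. From such a pairing the forecaster expected a polar addition with a small barrier. It thought the complex of the two partners would already be stabilised by the same polarisation, so that the climb from it should still be there. With such a climb the forecaster expected the saddle point to come early on the way. It expected a short C6-C5 contact beside a much longer N7-C9 contact, with the ring still open.

We turn to the calculation, and geometry comes first. The reacting atoms form a ring of five atoms at the saddle point. The optimised structure there has a C6-C5 distance of 2.35 Å at the transition state. On that contact, the forecast of 2.20 Å for C6-C5 is 0.15 Å shorter than the calculated value and counts as a hit. Across the ring we find an N7-C9 distance of 3.15 Å. The forecast of 2.90 Å for N7-C9 is 0.25 Å shorter than the calculated value. For scale, the finished ring shows a C6-C5 distance of 1.51 Å at the product end of the path and an N7-C9 distance of 1.50 Å.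

Distances are one way to ask how far things have come, and bond orders are another. A word on terms before we use them: by bond order is meant the Wiberg bond order in the IAO basis, by charge the IAO charge, at B3LYP-D3(BJ)/def2-SVP. On that count, C6-C5 has made 19% of its change in bond order at the transition state, and N7-C9 has made 4% of its change in bond order. Side by side, the bond order of N7-C9 at the transition state, 0.05, is smaller than that of C6-C5, 0.22. Following the path beyond the saddle point, along the path N7-C9 lags behind C6-C5, and the path runs in two stages through a single transition state, with no minimum between them. We also ask where the electrons go between the two molecules. In the calculation partner B has given up 0.19 e of charge at the transition state. As an overall measure of the new bonds, on average the two forming bonds stand at 12% of their change in bond order at the transition state. As to where the saddle point lies along the way, the blind forecast that the transition state would be early holds: this is an early transition state.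

What remains on the board is the height of the climb. Our convention: energies are given in electronic energy at ωB97M-V/def2-TZVP//B3LYP-D3(BJ)/def2-SVP in the gas phase, unless something else is named, and a barrier is counted from the complex of the two partners. The geometry's own method gives a barrier of 1.9 kcal/mol in electronic energy above the complex of the two partners at B3LYP-D3(BJ)/def2-SVP in the gas phase. A second functional on the same geometry yields a barrier of 4.7 kcal/mol in electronic energy above the complex of the two partners at ωB97X-D/def2-TZVP//B3LYP-D3(BJ)/def2-SVP in the gas phase. At the far end of the path stands a reaction energy in electronic energy between the minima at the two ends of the path at ωB97M-V/def2-TZVP//B3LYP-D3(BJ)/def2-SVP in the gas phase that comes to -67.6 kcal/mol. The value we take as our reference is a barrier of 4.3 kcal/mol in electronic energy above the complex of the two partners at ωB97M-V/def2-TZVP//B3LYP-D3(BJ)/def2-SVP in the gas phase. Against that number, the blind forecast of 8.0 kcal/mol for the barrier in electronic energy above the complex of the two partners at ωB97M-V/def2-TZVP//B3LYP-D3(BJ)/def2-SVP in the gas phase lies 3.7 kcal/mol over the calculated value.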